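I begin with what the forecaster had: the drawn structures, the bonds that change, the level and the medium. It had no number of the calculation. What do the structures show me? Partner A is `[H][H]`, which bears Ha and Hb, and partner B is `CN(C)C(N)[C:3](N)=[O:9]`, which bears C3 and O9. C3 carries an amino group and a double bond to O9. The neighbouring carbon carries a second amino group and a dimethylamino group. In the product, C3 bears Ha and O9 bears Hb. So C3-Ha and O9-Hb form, Hb-Ha breaks, and the carbon-oxygen bond drops to a single bond. The reacting atoms make a ring of four atoms at the transition state.

Now the forecaster's reasoning. The forecaster pictured hydrogen coming side-on to the carbon-oxygen double bond. It reasoned that orbital overlap would be poor in this four-centre arrangement. It argued that the amino group on C3 would make that carbon less electrophilic. It mistakenly thought the same nitrogen would strengthen the carbon-oxygen bond; in fact, lone-pair donation weakens that bond, though it stabilises the amide as a whole. The forecaster expected the step to be roughly thermoneutral. From all this it guessed a figure for the barrier. It expected Hb-Ha to be strongly stretched at the saddle point. O9-Hb should still be long there. The forecaster reasoned that a roughly thermoneutral step through so awkward an arrangement would have its transition state near the middle of the path.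

I turn to the optimised structures. I take the breaking bond now. The calculation has an Hb-Ha distance of 0.77 Å at the reactant end of the path and then an Hb-Ha distance of 1.26 Å at the transition state. The forecast of 1.22 Å for Hb-Ha came out 0.04 Å too short, which counts as a hit. Next, the oxygen side. The saddle point has an O9-Hb distance of 1.12 Å. The forecast of 1.30 Å for O9-Hb came out 0.18 Å too long. On the carbon side stands a C3-Ha distance of 1.97 Å. For scale I take the product: a C3-Ha distance of 1.11 Å at the product end of the path and an O9-Hb distance of 0.98 Å.

How far has each bond come? By bond order is meant the Wiberg bond order in the IAO basis, by charge the IAO charge, at B3LYP-D3(BJ)/def2-SVP. The saddle point carries an Hb-Ha bond order of 0.29 at the transition state, an O9-Hb bond order of 0.48 and a C3-Ha bond order of 0.19. The old double bond shows a C3-O9 bond order of 1.17. I convert these to progress. Hb-Ha has covered 71% of the way to its product bond order. O9-Hb has covered 61% of the way to its product bond order. C3-Ha has covered 21% of the way to its product bond order. On average the three forming and breaking bonds stand at 51% of their change in bond order. The calculation adds a synchronicity of 0.70 at the transition state. On the look of the saddle point, the blind forecast that the transition state would be central holds: this is a central transition state.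

Now the charges. The calculation has a charge of -0.04 e on Ha at the reactant end of the path and a charge of -0.46 e on Ha at the transition state. The other hydrogen has a charge of 0.03 e on Hb at the reactant end of the path and a charge of 0.29 e on Hb at the transition state. Between the molecules, partner A has taken up 0.17 e of charge at the transition state, and partner B has given up 0.17 e of charge at the transition state. Which orbital pair lies closer in energy? The gap from the HOMO of partner B to the LUMO of partner A at B3LYP-D3(BJ)/def2-SVP, 7.6 eV, is smaller than the gap from the HOMO of partner A to the LUMO of partner B at B3LYP-D3(BJ)/def2-SVP, 12.0 eV.

Then the cost of reaching this geometry. The level is ωB97M-V/def2-TZVP//B3LYP-D3(BJ)/def2-SVP in the gas phase and the energies are given in electronic energy, unless something else is named; a barrier is counted from the separated molecules. I split the climb into its parts. The 43.2 kcal/mol of electronic energy to distort partner A, the 21.0 kcal/mol of electronic energy to distort partner B and the electronic interaction energy of 5.8 kcal/mol between them add up to the barrier of 70.0 kcal/mol in electronic energy above the separated molecules at B3LYP-D3(BJ)/def2-SVP in the gas phase. I compare the levels last. The barrier in electronic energy above the separated molecules in the gas phase, always with the saddle point and the minima on both sides as optimised at B3LYP-D3(BJ)/def2-SVP, comes to 70.0 kcal/mol at B3LYP-D3(BJ)/def2-SVP, 74.0 kcal/mol at M06-2X/def2-TZVP and 71.6 kcal/mol at ωB97M-V/def2-TZVP. Concerning the height, the blind forecast of 75.0 kcal/mol for the barrier in electronic energy above the separated molecules at ωB97M-V/def2-TZVP//B3LYP-D3(BJ)/def2-SVP in the gas phase came out 3.4 kcal/mol too high.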